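Start with the drawing. In `FC(F)(F)[C:1]1=[CH:9][C@H:5]2CC[C@@H:7]1[C:8]2=[O:3]` the carbonyl carbon C8 is a one-atom bridge between the bridgehead carbons C5 and C7. A second bridge between them is two methylene carbons. The third runs from C7 to C1, which carries the trifluoromethyl group, then across the double bond to C9 and on to C5. So the group sits right next to a bridgehead and on the alkene. To lose carbon monoxide, both C5-C8 and C7-C8 must break. That releases `[C-]#[O+]` and leaves the six-carbon ring of `FC(F)(F)[C:1]1=[CH:7]CC[CH:5]=[CH:9]1`. In that ring C5-C9 and C1-C7 rise to double bonds, and C9-C1 drops to a single bond, while in the departing carbon monoxide C8-O3 rises to a triple bond.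

The forecaster reasoned that both bonds to C8 must stretch in a single motion. It argued that the alkene should offer an orbital path for that motion. The trifluoromethyl group was expected to weaken that help and to raise the barrier slightly. On the energy balance, the forecaster reasoned that the carbonyl bridge pinches the bridgeheads. It concluded that releasing this pinch should make the step run downhill. A conjugated diene and a very stable carbon monoxide molecule should add to that drive.

Now the calculation. Energies are given in electronic energy at ωB97M-V/def2-TZVP//B3LYP-D3(BJ)/def2-SVP in the gas phase, unless something else is named, and a barrier is counted from the reactant at its lowest located minimum. The climb to the saddle point comes out as a 36.8 kcal/mol barrier in electronic energy above the reactant at its lowest located minimum at ωB97M-V/def2-TZVP//B3LYP-D3(BJ)/def2-SVP in the gas phase. The blind forecast of 31.0 kcal/mol for the barrier in electronic energy above the reactant at its lowest located minimum at ωB97M-V/def2-TZVP//B3LYP-D3(BJ)/def2-SVP in the gas phase came out 5.8 kcal/mol too low. The balance of the whole step is a 6.1 kcal/mol reaction energy in electronic energy between the separate, relaxed molecules of the two sides at ωB97M-V/def2-TZVP//B3LYP-D3(BJ)/def2-SVP in the gas phase. The blind forecast of -17.0 kcal/mol for the reaction energy in electronic energy between the separate, relaxed molecules of the two sides at ωB97M-V/def2-TZVP//B3LYP-D3(BJ)/def2-SVP in the gas phase came out 23.1 kcal/mol too low.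

A working chemist will want the other kinds of energy for that same saddle point. Zero-point energy is the vibrational energy a molecule keeps even at absolute zero. With that term included, the calculation has a 34.3 kcal/mol barrier in electronic energy with zero-point energy above the reactant at its lowest located minimum at ωB97M-V/def2-TZVP//B3LYP-D3(BJ)/def2-SVP in the gas phase. Enthalpy comes next, as a 34.8 kcal/mol barrier in enthalpy above the reactant at its lowest located minimum at ωB97M-V/def2-TZVP//B3LYP-D3(BJ)/def2-SVP in the gas phase. The free-energy figure is a 33.0 kcal/mol barrier in free energy (harmonic, 1 atm) above the reactant at its lowest located minimum at ωB97M-V/def2-TZVP//B3LYP-D3(BJ)/def2-SVP in the gas phase. Switching the standard state gives a 33.0 kcal/mol barrier in free energy (harmonic, 1 M) above the reactant at its lowest located minimum at ωB97M-V/def2-TZVP//B3LYP-D3(BJ)/def2-SVP in the gas phase. A separate treatment of the soft vibrations gives a 33.5 kcal/mol barrier in free energy (low modes after Grimme, 1 atm) above the reactant at its lowest located minimum at ωB97M-V/def2-TZVP//B3LYP-D3(BJ)/def2-SVP in the gas phase. With both changes in place, the entry is a 33.5 kcal/mol barrier in free energy (low modes after Grimme, 1 M) above the reactant at its lowest located minimum at ωB97M-V/def2-TZVP//B3LYP-D3(BJ)/def2-SVP in the gas phase.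

One question remains: where does the count begin? Taken from the end of the path itself, the climb is a 36.8 kcal/mol barrier in electronic energy above the minimum at the reactant end of the path at ωB97M-V/def2-TZVP//B3LYP-D3(BJ)/def2-SVP in the gas phase.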